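I look at the groups around the reacting atoms in `C[c:3]1o[c:4](C)[cH:5][cH:2]1.COCC[CH:6]=[O:9]>>COCC[C@@H:6]1[C@@:3]2(C)O[C@:4](C)([CH:5]=[CH:2]2)[O:9]1`. C3 and C4 each carry a methyl group, and both are joined to the oxygen of the five-membered ring. C2 and C5 are the two ring carbons between them, each with one hydrogen. C6 is the aldehyde carbon, double-bonded to O9. C6 also carries one hydrogen and a chain that ends in a methoxy group.

I commit to the bonds now. C3-C6 forms. C4-O9 forms. C6-O9 drops to a single bond. C3-C2 drops to a single bond, C5-C4 drops to a single bond, and C2-C5 rises to a double bond. The new six-membered ring runs through C3, C6, O9, C4, C5 and C2. The old ring oxygen stays as a bridge between C3 and C4. As drawn, from left to right, this step is a hetero-Diels-Alder reaction of a diene with a heterodienophile. The transition state is endo, and its reacting atoms form a ring of six atoms.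

The forecaster reasoned that the furan ring would resist giving up its stabilization. It argued that a plain aliphatic aldehyde would be a weak dienophile. The forecaster concluded that both handicaps would add to the barrier. The forecaster reasoned that two new single bonds would replace two pi bonds. It thought that the lost ring stabilization and the bridged skeleton would cost about as much as those bonds repay. It concluded that the product would lie below the separated molecules on balance.

Now I need energies. Here the level is ωB97M-V/def2-TZVP//B3LYP-D3(BJ)/def2-SVP in the gas phase, energies are told in electronic energy and a barrier is measured from the separated molecules, save where something else is named. How high is the climb? The calculation gives a 22.8 kcal/mol barrier in electronic energy above the separated molecules at ωB97M-V/def2-TZVP//B3LYP-D3(BJ)/def2-SVP in the gas phase. The blind forecast of 28.0 kcal/mol for the barrier in electronic energy above the separated molecules at ωB97M-V/def2-TZVP//B3LYP-D3(BJ)/def2-SVP in the gas phase proved 5.2 kcal/mol too high.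

Now I keep the saddle point fixed and change the method. The barrier in electronic energy above the separated molecules in the gas phase, always with the saddle point and the minima on both sides as optimised at B3LYP-D3(BJ)/def2-SVP, comes to 21.9 kcal/mol at B3LYP-D3(BJ)/def2-SVP, 25.1 kcal/mol at B3LYP-D3(BJ)/def2-TZVP, 18.5 kcal/mol at PBE0-D3(BJ)/def2-SVP, 25.7 kcal/mol at ωB97X-D/def2-TZVP and 22.8 kcal/mol at ωB97M-V/def2-TZVP. I count each shift from the geometry's own level. For the basis set, going from B3LYP-D3(BJ)/def2-SVP to B3LYP-D3(BJ)/def2-TZVP//B3LYP-D3(BJ)/def2-SVP, in electronic energy in the gas phase, raises the barrier, counted from the separated molecules, by 3.2 kcal/mol. For the functional at the same basis set, going from B3LYP-D3(BJ)/def2-SVP to PBE0-D3(BJ)/def2-SVP//B3LYP-D3(BJ)/def2-SVP, in electronic energy in the gas phase, lowers the barrier, counted from the separated molecules, by 3.4 kcal/mol. For functional and basis set at once, going from B3LYP-D3(BJ)/def2-SVP to ωB97X-D/def2-TZVP//B3LYP-D3(BJ)/def2-SVP, in electronic energy in the gas phase, raises the barrier, counted from the separated molecules, by 3.8 kcal/mol.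

Where does the step lead? The calculation finds a reaction energy of -1.6 kcal/mol in electronic energy between the separate, relaxed molecules of the two sides at ωB97M-V/def2-TZVP//B3LYP-D3(BJ)/def2-SVP in the gas phase. The blind forecast of -4.0 kcal/mol for the reaction energy in electronic energy between the separate, relaxed molecules of the two sides at ωB97M-V/def2-TZVP//B3LYP-D3(BJ)/def2-SVP in the gas phase proved 2.4 kcal/mol too low. The computed path has a reaction energy of 2.0 kcal/mol in electronic energy between the minima at the two ends of the path at ωB97M-V/def2-TZVP//B3LYP-D3(BJ)/def2-SVP in the gas phase. I also find a reaction energy of 8.6 kcal/mol in electronic energy between the minima at the two ends of the path at B3LYP-D3(BJ)/def2-SVP in the gas phase.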